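Let us begin with the two molecules as drawn on the board. In `C=N[NH:3][NH2:5]` a methylene end is double-bonded to a nitrogen, and that nitrogen is joined to N3. N3 carries H3 and is joined to N5, which ends the chain and carries H5 and a second hydrogen. In `O=[C:1]=[O:9]` the carbon C1 stands between two oxygens, each double-bonded to it, and O9 is one of those oxygens.

Comparing the two sides, we see H3 pass from N3 to C1 and H5 pass from N5 to O9. C1-H3 and O9-H5 form; H3-N3 and H5-N5 break. N3-N5 rises to a double bond and C1-O9 drops to a single bond. That leaves `O=CO` and `[H]/N=N/N=C` on the right-hand side. At the saddle point the reacting atoms form a ring of six atoms.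

The saddle point and the minima on both sides are optimised at B3LYP-D3(BJ)/def2-SVP, and every other level here is a single point on those geometries. How high is the barrier at each level? And how large is each shift against the geometry's own level?

What follows is electronic energy at B3LYP-D3(BJ)/def2-SVP in the gas phase wherever nothing else is named, with each barrier counted from the separated molecules. Our list opens with a 57.0 kcal/mol barrier in electronic energy above the separated molecules at B3LYP-D3(BJ)/def2-SVP in the gas phase. Beneath it we write a 60.3 kcal/mol barrier in electronic energy above the separated molecules at B3LYP/def2-SVP//B3LYP-D3(BJ)/def2-SVP in the gas phase. The next line carries a 69.8 kcal/mol barrier in electronic energy above the separated molecules at M06-2X/def2-TZVP//B3LYP-D3(BJ)/def2-SVP in the gas phase. The list closes with a 69.1 kcal/mol barrier in electronic energy above the separated molecules at ωB97M-V/def2-TZVP//B3LYP-D3(BJ)/def2-SVP in the gas phase.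

Now the two sides of the equation, in a column of their own. The calculation assigns this step a 29.7 kcal/mol reaction energy in electronic energy between the separate, relaxed molecules of the two sides at B3LYP-D3(BJ)/def2-SVP in the gas phase. Beside it goes a 29.1 kcal/mol reaction energy in electronic energy between the separate, relaxed molecules of the two sides at B3LYP/def2-SVP//B3LYP-D3(BJ)/def2-SVP in the gas phase. Then we enter a 28.6 kcal/mol reaction energy in electronic energy between the separate, relaxed molecules of the two sides at M06-2X/def2-TZVP//B3LYP-D3(BJ)/def2-SVP in the gas phase. The column closes with a 27.8 kcal/mol reaction energy in electronic energy between the separate, relaxed molecules of the two sides at ωB97M-V/def2-TZVP//B3LYP-D3(BJ)/def2-SVP in the gas phase.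

We return to the barriers and mark the shifts in the order of our list. Set against B3LYP-D3(BJ)/def2-SVP, B3LYP/def2-SVP//B3LYP-D3(BJ)/def2-SVP raises the barrier, counted from the separated molecules, by 3.3 kcal/mol, both in electronic energy in the gas phase. On the next line, set against B3LYP-D3(BJ)/def2-SVP, M06-2X/def2-TZVP//B3LYP-D3(BJ)/def2-SVP raises the barrier, counted from the separated molecules, by 12.9 kcal/mol, both in electronic energy in the gas phase. And on the closing line, set against B3LYP-D3(BJ)/def2-SVP, ωB97M-V/def2-TZVP//B3LYP-D3(BJ)/def2-SVP raises the barrier, counted from the separated molecules, by 12.1 kcal/mol, both in electronic energy in the gas phase.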